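The bonds to be made and broken can be read off the labelled reaction `C1CC1[N+:9](=[CH2:2])[O-:7].C1COC([C:1]#[CH:3])O1>>C1COC([C:1]2=[CH:3][CH2:2][N:9](C3CC3)[O:7]2)O1`. C2-C3 and O7-C1 are new bonds, and neither is present in the reactants. C2-N9 drops to a single bond, and C3-C1 drops to a double bond. On the left stands `[CH2:2]=[N+:9]([O-:7])C1CC1`: C2 is a methylene end doubly bonded to N9, N9 carries the formal positive charge and the cyclopropyl group, and O7 carries the formal negative charge. Its partner `[CH:3]#[C:1]C1OCCO1` has a triple bond between C3, the terminal carbon with its hydrogen, and C1, which bears a five-membered ring with two oxygen atoms. On the right, `[CH:3]1=[C:1](C2OCCO2)[O:7][N:9](C2CC2)[CH2:2]1` holds a new ring of five atoms, O7, N9, C2, C3 and C1, and N9 and O7 are formally neutral. As drawn, from left to right, this step is a 1,3-dipolar cycloaddition of a nitrone to an alkyne.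

The saddle point and the minima on both sides were optimised at B3LYP-D3(BJ)/def2-SVP in the gas phase, and every other level in this account is a single point on those structures. At the saddle point the reacting atoms form a ring of five atoms. How high is the barrier to this ring closure, how much energy separates the two ends of the path, and how far do these numbers differ from level to level? The setting, unless another is named: electronic energy, B3LYP-D3(BJ)/def2-SVP, the gas phase, with a barrier measured from the complex of the two partners.

On the optimised structures the calculation arrives at a barrier that comes to 12.8 kcal/mol above the complex of the two partners, in electronic energy at B3LYP-D3(BJ)/def2-SVP in the gas phase. For the step as a whole, the same structures give a reaction energy that comes to -43.4 kcal/mol between the minima at the two ends of the path, in electronic energy at B3LYP-D3(BJ)/def2-SVP in the gas phase.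

The first single point uses B3LYP/6-31G(d). It assigns the step a barrier that comes to 14.0 kcal/mol above the complex of the two partners, in electronic energy at B3LYP/6-31G(d)//B3LYP-D3(BJ)/def2-SVP in the gas phase. With B3LYP-D3(BJ)/def2-SVP as the reference, B3LYP/6-31G(d)//B3LYP-D3(BJ)/def2-SVP gives a barrier, counted from the complex of the two partners, that is 1.2 kcal/mol higher, in electronic energy in the gas phase. The two ends of the path are then separated by a reaction energy that comes to -43.6 kcal/mol between the minima at the two ends of the path, in electronic energy at B3LYP/6-31G(d)//B3LYP-D3(BJ)/def2-SVP in the gas phase.

The second single point, ωB97X-D/def2-SVP, shares its basis set with the level of the geometry. For the saddle point it delivers a barrier that comes to 14.7 kcal/mol above the complex of the two partners, in electronic energy at ωB97X-D/def2-SVP//B3LYP-D3(BJ)/def2-SVP in the gas phase. With B3LYP-D3(BJ)/def2-SVP as the reference, ωB97X-D/def2-SVP//B3LYP-D3(BJ)/def2-SVP gives a barrier, counted from the complex of the two partners, that is 1.9 kcal/mol higher, in electronic energy in the gas phase. The step as a whole carries a reaction energy that comes to -49.6 kcal/mol between the minima at the two ends of the path, in electronic energy at ωB97X-D/def2-SVP//B3LYP-D3(BJ)/def2-SVP in the gas phase.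

The third single point uses a different basis set as well: ωB97M-V/def2-TZVP. Here the step meets a barrier that comes to 16.1 kcal/mol above the complex of the two partners, in electronic energy at ωB97M-V/def2-TZVP//B3LYP-D3(BJ)/def2-SVP in the gas phase. With B3LYP-D3(BJ)/def2-SVP as the reference, ωB97M-V/def2-TZVP//B3LYP-D3(BJ)/def2-SVP gives a barrier, counted from the complex of the two partners, that is 3.3 kcal/mol higher, in electronic energy in the gas phase. Closing the ring then comes with a reaction energy that comes to -46.0 kcal/mol between the minima at the two ends of the path, in electronic energy at ωB97M-V/def2-TZVP//B3LYP-D3(BJ)/def2-SVP in the gas phase.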